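The question: how does the step `CC(=O)N(C)[C:6]1=[CH:7][C@H:5]2O[C@@H:8]1[CH:3]=[CH:4]2>>CC(=O)N(C)[c:6]1[cH:7][cH:5]o[cH:8]1.[CH:4]#[CH:3]` run from its reactant end to its product end, where does its transition state lie, and how high is its barrier?

The one substituent on the bicycle is an amide nitrogen on C6, and that nitrogen also carries a methyl group and an acetyl group. C6 has a double bond to C7 and a single bond to C8, and it bears no hydrogen. C7 is joined to C5, so the amide nitrogen stands two bonds away from C7 and from C8, and three away from C5. C5 and C8 are the two bridgeheads: each carries one hydrogen, and the oxygen atom links them. The remaining bridge is C3 and C4, joined by a double bond, with C3 on C8 and C4 on C5. Two bonds must break, C5-C4 and C8-C3. C3 and C4 leave as the alkyne `C#C`, whose triple bond replaces the double bond drawn between them. The oxygen stays on C5 and C8, and these atoms, with C6 and C7, make up the furan `CC(=O)N(C)[c:6]1[cH:7][cH:5]o[cH:8]1`. In that ring as drawn, C5-C7 and C6-C8 rise to double bonds, and C7-C6 drops to a single bond. The acetyl group and the two methyl positions on the amide take no part.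

The step drawn here, read from left to right, is a retro-Diels-Alder loss of an alkyne from a 7-oxanorbornadiene to a furan.

Charges are IAO charges and bond orders are Wiberg bond orders in the IAO basis.

From the structures one would expect the two bridging bonds to break in one passage, with a single transition state and no intermediate. The forecaster pictured a break in which the two bonds would never stretch perfectly in step. The forecaster reasoned that the bond leaving the better-stabilised electron-poor centre would stretch first. It argued that the nitrogen lone pair would push electron density toward C7 next to C5. Positive character at C5 should pass through C7 and C6 onto the nitrogen, whereas the forecaster thought that positive character at C8 would have no such relay. The forecaster concluded that C5-C4 would run ahead of C8-C3. The position of the transition state was argued from the fragments. The forecaster reasoned that the ring would give back energy only once both bonds had substantially broken. It also reasoned that the alkyne would have to be nearly formed by then, and it judged the transition state central. The forecaster assumed that the loosening of two strong carbon-carbon single bonds would set the barrier, and it thought that the amide nitrogen would lower that barrier through the uneven breaking.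

Now the path, from the reactant end: what follows is electronic energy at B3LYP-D3(BJ)/def2-SVP in the gas phase wherever nothing else is named, with each barrier counted from the minimum at the reactant end of the path.

How long are the two breaking bonds as the energy nears its top, and what do their bond orders say?

49% into the stretch of the path in which the bonds change, the electronic energy at B3LYP-D3(BJ)/def2-SVP in the gas phase stands at 36.3 kcal/mol above the minimum at the reactant end of the path; C5-C4 is 2.15 Å long (bond order 0.44), C8-C3 is 2.09 Å long (0.46).

Where, then, is the top of the climb?

The transition state comes at 54% of the stretch of the path in which the bonds change.

The saddle point of the path carries a barrier in electronic energy above the minimum at the reactant end of the path at B3LYP-D3(BJ)/def2-SVP in the gas phase that comes to 36.7 kcal/mol. Beside it stands a barrier in electronic energy above the minimum at the reactant end of the path at ωB97M-V/def2-TZVP//B3LYP-D3(BJ)/def2-SVP in the gas phase that comes to 41.5 kcal/mol.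

The blind forecast of 31.0 kcal/mol for the barrier in electronic energy above the minimum at the reactant end of the path at B3LYP-D3(BJ)/def2-SVP in the gas phase lies 5.7 kcal/mol under the calculated value.

For the place of the saddle point, the blind forecast that the transition state would be central does not hold: judged by how far the bond changes have come, the transition state is late.

The forecast that the path would run in one stage holds: along the path the bonds change in one stage.

Do C5-C4 and C8-C3 change together or one after the other? The place on the path where each bond passes the middle of its change is what to look at.

C5-C4 reaches half of its change at 45% of the stretch of the path in which the bonds change, and C8-C3 reaches half of its change at 47% of that stretch. At the saddle point itself, C5-C4 and C8-C3 are about equally far along at the transition state.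

Concerning the sequence, the blind forecast that C5-C4 would change before C8-C3 along the path stays open: the calculation does not settle it.

Past the top, the same two bonds are worth a second look.

74% into the stretch of the path in which the bonds change, the electronic energy at B3LYP-D3(BJ)/def2-SVP in the gas phase stands at 31.6 kcal/mol above the minimum at the reactant end of the path; C5-C4 is 2.39 Å long (bond order 0.16), C8-C3 is 2.34 Å long (0.17).

The point at 74% of that stretch is not the path's end: its energy stands 18.1 kcal/mol above the minimum at the product end of the path. The step has a 13.5 kcal/mol reaction energy in electronic energy between the minima at the two ends of the path at B3LYP-D3(BJ)/def2-SVP in the gas phase.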